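In `C[NH:6][NH:1][C:8](C)(C)[CH2:3]C` the carbon C8 carries two methyl groups, the ethyl group that begins at C3, and the nitrogen N1. N1 bears one hydrogen and is bonded to N6, which holds a methyl group and the hydrogen H6. The products are `C/[N:6]=[NH+:1]/[C-:8](C)C` and `C[CH3:3]`. Reading one side against the other, C8-C3 breaks, N6-H6 breaks, and C3-H6 forms, so the ethyl group leaves C8 and takes the hydrogen of the nitrogen two atoms away to become ethane. What remains is drawn with a double bond between the two nitrogen atoms, a positive formal charge on N1 and a negative one on C8.

The saddle point of this step and the minima on both sides of it were optimised at B3LYP-D3(BJ)/def2-SVP in the gas phase; each other level enters as a single point on those geometries. Two questions are then open. How high is the barrier of this elimination? And how much does the answer depend on the level at which the energy is evaluated?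

As to the convention, energies are given in electronic energy at B3LYP-D3(BJ)/def2-SVP in the gas phase, unless something else is named, and a barrier is counted from the minimum at the reactant end of the path.

The shifts are taken up ahead of the barriers themselves, beginning with the level that keeps the basis set of the optimisation. In electronic energy in the gas phase, the change from B3LYP-D3(BJ)/def2-SVP to B3LYP/def2-SVP//B3LYP-D3(BJ)/def2-SVP moves the barrier, counted from the minimum at the reactant end of the path, by 0.6 kcal/mol, which counts as about the same. The other level differs from the geometry's own in two parts of its name. In electronic energy in the gas phase, the change from B3LYP-D3(BJ)/def2-SVP to M06-2X/def2-TZVP//B3LYP-D3(BJ)/def2-SVP raises the barrier, counted from the minimum at the reactant end of the path, by 8.4 kcal/mol.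

The barriers can now be set side by side in the same order of levels: on the geometries optimised at B3LYP-D3(BJ)/def2-SVP, the saddle point's and those of the minima on both sides, the barrier in electronic energy above the minimum at the reactant end of the path in the gas phase comes to 62.6 kcal/mol at B3LYP-D3(BJ)/def2-SVP, 63.2 kcal/mol at B3LYP/def2-SVP and 71.0 kcal/mol at M06-2X/def2-TZVP.

The reaction energies are a separate matter. For the geometry's own level the calculation yields a reaction energy of 23.7 kcal/mol in electronic energy between the minima at the two ends of the path at B3LYP-D3(BJ)/def2-SVP in the gas phase. The first single point has a reaction energy of 21.0 kcal/mol in electronic energy between the minima at the two ends of the path at B3LYP/def2-SVP//B3LYP-D3(BJ)/def2-SVP in the gas phase. The remaining single point comes to a reaction energy of 30.5 kcal/mol in electronic energy between the minima at the two ends of the path at M06-2X/def2-TZVP//B3LYP-D3(BJ)/def2-SVP in the gas phase.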